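`CC(=O)OC[C:9]([N-:4][N+:6]#[C:8]C)=[O:1]`

The question is which bonds change between which atoms in this step, and where its barrier stands between two kinds of calculation and within its class. A methyl group sits on C8 and a methylene group bearing an acetate ester sits on C9 in the reaction as drawn, `CC(=O)OC[C:9]([N-:4][N+:6]#[C:8]C)=[O:1]>>CC(=O)OC[c:9]1[n:4][n:6][c:8](C)[o:1]1`. The step drawn here, read from left to right, is a ring closure of an N-acyl nitrile imine to a 1,3,4-oxadiazole.

The reactant is one open chain. Along it, C8 is triple-bonded to N6, N6 is singly bonded to the second nitrogen, N4, and N4 is singly bonded to C9. C9 also carries O1 as a carbonyl oxygen. N6 bears a formal positive charge and N4 a formal negative charge, and the molecule as a whole is neutral. O1 has C9 as its one bonding partner, and C8 has two partners, the methyl carbon and N6. The oxygen of the acetate ester is joined to the methylene carbon, and the ester group keeps all its bonds as drawn.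

C8-O1 forms, joining the carbonyl oxygen to the carbon at the other end of the chain. This is the one new bond, and no bond breaks. C9-O1 drops to a single bond, N4-C9 rises to a double bond, and C8-N6 drops from a triple to a double bond. The product holds a five-membered ring of O1, C8, N6, N4 and C9, and both formal charges are gone. In this ring C8 bears the methyl group and C9 the methylene group with its ester, and O1 links the two carbons.

Geometries from B3LYP-D3(BJ)/def2-SVP; on them electronic energies in the gas phase, barriers from the reactant at its lowest located minimum. At B3LYP-D3(BJ)/def2-SVP this step's barrier is 7.6 kcal/mol, at B3LYP-D3(BJ)/def2-TZVP 6.8 kcal/mol: a move by -0.8 kcal/mol. Its class, 97 steps computed alike, has a median of -0.2 kcal/mol for that change, with eight of ten from -0.9 kcal/mol to -0.1 kcal/mol: this step lies inside that span. A small median move, -0.2 kcal/mol: what counts on a next step of this class computed alike is the allowance, 0.7 kcal/mol around the barrier at B3LYP-D3(BJ)/def2-SVP with the median added: it held in eight of ten or more of these steps. This step's own sum, 7.4 kcal/mol, misses its barrier at B3LYP-D3(BJ)/def2-TZVP by 0.6 kcal/mol: within the allowance; with nothing added the two barriers lie 0.8 kcal/mol apart; this step is itself among the 97 steps counted.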